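`CO[C:1](OC)=[C:7]=O.C[C:3]#[CH:6]`

C1 carries two methoxy groups and is double-bonded to C7, and C7 carries the ketene oxygen. On the other partner, C3 carries a methyl group and C6 a hydrogen, with a triple bond between those two carbons. The step as drawn: `CO[C:1](OC)=[C:7]=O.C[C:3]#[CH:6]>>CO[C:1]1(OC)[C:7](=O)[CH:6]=[C:3]1C`. The step drawn here, read from left to right, is a [2+2] cycloaddition of a ketene with an alkyne to a cyclobutenone. C1-C3 and C7-C6 are the new bonds. C1-C7 drops to a single bond, and C6-C3 stands as a double bond in the drawn product. Two bonds form, and the product is a four-membered ring.

How high is the barrier of this step? And what does "the barrier" mean here: how does the number for one and the same saddle point move when the kind of energy changes, and when the level changes on the same geometries?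

Start from the bare electronic energy. Energies are given in electronic energy at ωB97M-V/def2-TZVP//B3LYP-D3(BJ)/def2-SVP in the gas phase, unless something else is named, and a barrier is counted from the separated molecules. The calculation gives a 13.0 kcal/mol barrier in electronic energy above the separated molecules at ωB97M-V/def2-TZVP//B3LYP-D3(BJ)/def2-SVP in the gas phase.

What happens once the vibrations enter? Zero-point energy comes in with a 13.6 kcal/mol barrier in electronic energy with zero-point energy above the separated molecules at ωB97M-V/def2-TZVP//B3LYP-D3(BJ)/def2-SVP in the gas phase.

Enthalpy is the next kind. The enthalpy of activation is the enthalpy of the saddle point minus that of the separated reactants, the heat taken up on reaching the saddle point at constant pressure. For this step the calculation finds a 13.2 kcal/mol barrier in enthalpy above the separated molecules at ωB97M-V/def2-TZVP//B3LYP-D3(BJ)/def2-SVP in the gas phase.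

And with free energy? The harmonic treatment yields a 24.3 kcal/mol barrier in free energy (harmonic, 1 atm) above the separated molecules at ωB97M-V/def2-TZVP//B3LYP-D3(BJ)/def2-SVP in the gas phase. The low modes get their own treatment in the next number, a 24.9 kcal/mol barrier in free energy (low modes after Grimme, 1 atm) above the separated molecules at ωB97M-V/def2-TZVP//B3LYP-D3(BJ)/def2-SVP in the gas phase. The standard state is the last switch on this side. It brings a 22.4 kcal/mol barrier in free energy (harmonic, 1 M) above the separated molecules at ωB97M-V/def2-TZVP//B3LYP-D3(BJ)/def2-SVP in the gas phase, and with the Grimme treatment a 23.0 kcal/mol barrier in free energy (low modes after Grimme, 1 M) above the separated molecules at ωB97M-V/def2-TZVP//B3LYP-D3(BJ)/def2-SVP in the gas phase.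

Now back to electronic energy, with the geometries held and the level changed. On the geometries optimised at B3LYP-D3(BJ)/def2-SVP, the saddle point's and those of the minima on both sides, the barrier in electronic energy above the separated molecules in the gas phase comes to 6.7 kcal/mol at B3LYP-D3(BJ)/def2-SVP, 5.4 kcal/mol at B3LYP-D3(BJ)/6-31G(d), 12.9 kcal/mol at ωB97X-D/6-311+G(d,p) and 13.0 kcal/mol at ωB97M-V/def2-TZVP.

What is each shift against the level of the geometries? In electronic energy in the gas phase, the change from B3LYP-D3(BJ)/def2-SVP to B3LYP-D3(BJ)/6-31G(d)//B3LYP-D3(BJ)/def2-SVP lowers the barrier, counted from the separated molecules, by 1.3 kcal/mol. Likewise, in electronic energy in the gas phase, the change from B3LYP-D3(BJ)/def2-SVP to ωB97X-D/6-311+G(d,p)//B3LYP-D3(BJ)/def2-SVP raises the barrier, counted from the separated molecules, by 6.2 kcal/mol.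

Where does the step lead? The ring closure shows a reaction energy of -55.9 kcal/mol in electronic energy between the minima at the two ends of the path at B3LYP-D3(BJ)/def2-SVP in the gas phase. The calculation also has a reaction energy of -56.9 kcal/mol in electronic energy between the minima at the two ends of the path at ωB97M-V/def2-TZVP//B3LYP-D3(BJ)/def2-SVP in the gas phase.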